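`Br[C:4]#[N+:2][O-:3].C[CH:9]=[S:8]`

The ring in which the bonds change has five atoms, C4, N2 and O3 from one molecule and C9 and S8 from the other: `Br[C:4]#[N+:2][O-:3].C[CH:9]=[S:8]>>C[C@@H:9]1[O:3][N:2]=[C:4](Br)[S:8]1`. The molecule with the bromine is a nitrile oxide. Its C4 carries the bromine atom and a triple bond to N2, N2 carries the positive formal charge, and O3, on N2, carries the negative one. The other molecule is a small thioaldehyde, thioacetaldehyde: its C9 carries a methyl group and one hydrogen, and it is double-bonded to S8. Two bonds form when these molecules meet. S8 adds to C4, and C4-S8 forms; O3 adds to C9, and O3-C9 forms. In the same step S8-C9 drops to a single bond, and C4-N2 goes from a triple to a double bond. No bond breaks as drawn. The product has a new ring in which C9 bears both O3 and S8 and C4 bears S8 beside its bromine; the formal charges are gone, and C9 is now a stereocentre. Of this reaction's class 34 reactions are computed by us and summarised on a card (the numbers of one class's reactions, counted together); each is, as drawn, a 1,3-dipolar cycloaddition of a nitrile oxide to a thiocarbonyl group; they all pair a nitrile oxide with thioformaldehyde, a thioaldehyde whose thioformyl group stands on a saturated carbon or an aromatic ring, or a thioketone; in all they have 5 to 10 non-hydrogen atoms. Electronic energies throughout, at ωB97M-V/def2-TZVP//B3LYP-D3(BJ)/def2-SVP in the gas phase; barriers are measured from the separated molecules. On the card the middle eight tenths of the barriers run from 0.9 kcal/mol to 5.2 kcal/mol, around a median of 2.5 kcal/mol. Tried on its own members, each left out in turn, the median of the others misses the calculated barrier by 1.2 kcal/mol on the mean; 79% of these estimates lie within two kcal/mol. Left out in its turn, this reaction is given 2.6 kcal/mol. The calculation on this reaction itself puts the barrier at 2.2 kcal/mol. This barrier lies inside the span in which eight of ten of the card's barriers lie. By 0.4 kcal/mol the estimate is too high: a miss smaller than the card's mean error, 1.2 kcal/mol. At the saddle point, eight of ten of the card's reactions show C4-S8 at 2.45 Å to 2.55 Å; estimate 2.49 Å, calculation 2.53 Å; eight of ten of the card's reactions show O3-C9 at 2.28 Å to 2.46 Å; estimate 2.36 Å, calculation 2.39 Å.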